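`F/[CH:8]=[CH:1]/[CH:9]=[CH2:6].CC(=O)OC[CH:4]=[O:3]`

When only the group on C4 changes across these five reactions, what else changes from member to member along with the barrier?

Let us begin with the bonds to be made and broken, read off one member as drawn: `F/[CH:8]=[CH:1]/[CH:9]=[CH2:6].CC(=O)OC[CH:4]=[O:3]>>CC(=O)OC[C@H:4]1[C@@H:8](F)[CH:1]=[CH:9][CH2:6][O:3]1`. C8-C4 forms, joining the fluorine-bearing end of the diene `[CH2:6]=[CH:9]/[CH:1]=[CH:8]/F` to the aldehyde carbon. C6-O3 forms, joining the methylene end of the diene to the aldehyde oxygen. No pair of atoms comes apart completely. C4-O3 drops to a single bond, C8-C1 drops to a single bond, C9-C6 drops to a single bond, and C1-C9 rises to a double bond. The reacting atoms form a ring of six atoms at the transition state: going round it from C8, you meet C1, C9, C6, O3 and C4.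

The diene is the same in every member. What differs sits on C4, the carbon that takes up the new bond to C8. The varied group therefore stands directly on a reacting atom, and in each member it is attached through a carbon.

As drawn, the members fall into three kinds. In `CC(=O)OC[CH:4]=[O:3]`, the acetoxymethyl member, C4 carries a methylene carbon with one oxygen, the one of the ester group. In `COC([CH:4]=[O:3])OC`, the dimethoxymethyl member, and `[O:3]=[CH:4]C1OCCO1`, the 1,3-dioxolan-2-yl member, C4 carries a carbon with two oxygens. Those oxygens are separate methoxy groups in the former and are tied into a five-membered ring in the latter. In `[O:3]=[CH:4]c1ncco1`, the oxazol-2-yl member, and `N#Cc1cccc([CH:4]=[O:3])c1`, the 3-cyanophenyl member, C4 stands on a carbon of an unsaturated ring. The oxazole ring has five atoms, with oxygen and nitrogen on either side of that carbon. The other ring has six carbons and bears the cyano group.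

How high is the barrier in each member, and do these three kinds show in it? We need a convention for the energies: the setting, unless another is named: electronic energy, ωB97M-V/def2-TZVP//B3LYP-D3(BJ)/def2-SVP, the gas phase, with a barrier measured from the separated molecules.

So, how high is each climb? In rising order of the barrier in electronic energy above the separated molecules at ωB97M-V/def2-TZVP//B3LYP-D3(BJ)/def2-SVP in the gas phase: the 1,3-dioxolan-2-yl member, 20.8 kcal/mol; the dimethoxymethyl member, 23.5 kcal/mol, and the acetoxymethyl member, 24.1 kcal/mol, and the 3-cyanophenyl member, 24.3 kcal/mol, and the oxazol-2-yl member, 24.5 kcal/mol, about the same. Across the series, the calculation finds a range of 3.7 kcal/mol between the lowest and the highest value of the barrier in electronic energy above the separated molecules at ωB97M-V/def2-TZVP//B3LYP-D3(BJ)/def2-SVP in the gas phase in the series.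

Now we can take other quantities one at a time, beginning with the new carbon-carbon bond. How long is C8-C4 at the saddle point in each member? In rising order of the length of C8-C4 at the transition state: the 1,3-dioxolan-2-yl member, 2.01 Å, and the dimethoxymethyl member, 2.03 Å, and the acetoxymethyl member, 2.04 Å, about the same; the 3-cyanophenyl member, 2.09 Å, and the oxazol-2-yl member, 2.10 Å, about the same.

And the other new bond, C6-O3? For the two members with two oxygens on the carbon attached to C4, the optimised structures have C6-O3 at 2.09 Å at the transition state of the 1,3-dioxolan-2-yl member and C6-O3 at 2.06 Å at the transition state of the dimethoxymethyl member. The acetoxymethyl group comes with C6-O3 at 2.03 Å at the transition state of the acetoxymethyl member. The two unsaturated rings come with C6-O3 at 1.95 Å at the transition state of the 3-cyanophenyl member and C6-O3 at 1.95 Å at the transition state of the oxazol-2-yl member.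

Before we go beyond lengths, one definition is needed. Bond orders are Wiberg bond orders in the IAO basis and charges are IAO charges, at B3LYP-D3(BJ)/def2-SVP. Where on the path does the saddle point lie? The transition state is central in all five members. A particular fact belongs to one member: at the transition state of the 3-cyanophenyl member, C6-O3 and C8-C4 are about equally far along.

Next, look at the charge on the aldehyde oxygen, the atom that takes up the new bond to C6. With two oxygens on the carbon attached to C4, the calculation places O3 with a charge of -0.46 e at the transition state of the 1,3-dioxolan-2-yl member and O3 with a charge of -0.44 e at the transition state of the dimethoxymethyl member. The acetoxymethyl group stands with O3 with a charge of -0.44 e at the transition state of the acetoxymethyl member. The unsaturated rings stand with O3 with a charge of -0.43 e at the transition state of the 3-cyanophenyl member and O3 with a charge of -0.42 e at the transition state of the oxazol-2-yl member.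

One quantity remains, the energy of the whole reaction. Where the two oxygens on the carbon attached to C4 are tied into a ring, there is a reaction energy for the 1,3-dioxolan-2-yl member of -28.9 kcal/mol in electronic energy between the separate, relaxed molecules of the two sides at ωB97M-V/def2-TZVP//B3LYP-D3(BJ)/def2-SVP in the gas phase. The same kind of carbon with separate methoxy groups comes with a reaction energy for the dimethoxymethyl member of -31.4 kcal/mol in electronic energy between the separate, relaxed molecules of the two sides at ωB97M-V/def2-TZVP//B3LYP-D3(BJ)/def2-SVP in the gas phase. The acetoxymethyl group brings a reaction energy for the acetoxymethyl member of -28.4 kcal/mol in electronic energy between the separate, relaxed molecules of the two sides at ωB97M-V/def2-TZVP//B3LYP-D3(BJ)/def2-SVP in the gas phase. The six-membered ring with its cyano group brings a reaction energy for the 3-cyanophenyl member of -25.2 kcal/mol in electronic energy between the separate, relaxed molecules of the two sides at ωB97M-V/def2-TZVP//B3LYP-D3(BJ)/def2-SVP in the gas phase. Beside it stands a reaction energy for the oxazol-2-yl member of -26.2 kcal/mol in electronic energy between the separate, relaxed molecules of the two sides at ωB97M-V/def2-TZVP//B3LYP-D3(BJ)/def2-SVP in the gas phase.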